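Let us start at the board with what we have drawn: `CC(=O)[C:9]#[N+:8][O-:6].C[C:1]#[C:4]c1ccoc1>>CC(=O)[c:9]1[n:8][o:6][c:1](C)[c:4]1-c1ccoc1`. An acetyl group sits on C9, the carbon end of the dipole, and C9 is joined to N8, which carries O6. On the alkyne, C4 bears a furan ring through one of its ring carbons, and C1 bears a methyl group.

As drawn, from left to right, this step is a 1,3-dipolar cycloaddition of a nitrile oxide to an alkyne.

We can read the new connections straight off the drawing: C9-C4 forms and O6-C1 forms. Going round the drawn product we pass C9, N8, O6, C1 and C4, so its new ring holds five atoms. The acetyl group stays on C9, the methyl group on C1 and the furan ring on C4.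

What should we expect before any energy is on the board? The acetyl group should draw electron density out of the dipole. The furan ring should feed electron density toward C4. The forecaster reasoned that an internal alkyne would be somewhat less reactive than a terminal one. Both alkyne carbons would also have to bend. It guessed a figure for the barrier from these points.

And the far side of the path? The forecaster reasoned that one carbon-carbon pi bond and one carbon-nitrogen pi bond would give way to two sigma bonds. It expected the acetyl and furan groups to stay conjugated with the new ring. It thought that the new ring would make this step pay more than addition to an alkene would, though less than a benzene-like ring would.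

Now we need energies, and what follows is electronic energy at ωB97M-V/def2-TZVP on geometries from B3LYP-D3(BJ)/def2-SVP in the gas phase wherever nothing else is named, with each barrier counted from the separated molecules.

How high is the saddle point, then, as we change the level on fixed geometries? With the saddle point and the minima on both sides kept as optimised at B3LYP-D3(BJ)/def2-SVP, the barrier in electronic energy above the separated molecules in the gas phase comes to 12.0 kcal/mol at B3LYP-D3(BJ)/def2-SVP, 17.9 kcal/mol at B3LYP/6-31G(d), 16.9 kcal/mol at M06-2X/6-311+G(d,p), 18.9 kcal/mol at ωB97X-D/def2-TZVP and 15.9 kcal/mol at ωB97M-V/def2-TZVP.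

For the climb at the last of these levels, the blind forecast of 12.0 kcal/mol for the barrier in electronic energy above the separated molecules at ωB97M-V/def2-TZVP//B3LYP-D3(BJ)/def2-SVP in the gas phase was 3.9 kcal/mol too low.

We now take the shifts one by one. In electronic energy in the gas phase, the change from B3LYP-D3(BJ)/def2-SVP to B3LYP/6-31G(d)//B3LYP-D3(BJ)/def2-SVP raises the barrier, counted from the separated molecules, by 5.9 kcal/mol. Likewise, in electronic energy in the gas phase, the change from B3LYP-D3(BJ)/def2-SVP to M06-2X/6-311+G(d,p)//B3LYP-D3(BJ)/def2-SVP raises the barrier, counted from the separated molecules, by 4.9 kcal/mol. And in electronic energy in the gas phase, the change from B3LYP-D3(BJ)/def2-SVP to ωB97X-D/def2-TZVP//B3LYP-D3(BJ)/def2-SVP raises the barrier, counted from the separated molecules, by 6.9 kcal/mol.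

Where does the step lead? The path ends with a reaction energy of -79.3 kcal/mol in electronic energy between the minima at the two ends of the path at ωB97M-V/def2-TZVP//B3LYP-D3(BJ)/def2-SVP in the gas phase. The same path has a reaction energy of -73.5 kcal/mol in electronic energy between the minima at the two ends of the path at B3LYP-D3(BJ)/def2-SVP in the gas phase. The step also has a reaction energy of -86.5 kcal/mol in electronic energy between the separate, relaxed molecules of the two sides at ωB97M-V/def2-TZVP//B3LYP-D3(BJ)/def2-SVP in the gas phase.

The blind forecast of -60.0 kcal/mol for the reaction energy in electronic energy between the separate, relaxed molecules of the two sides at ωB97M-V/def2-TZVP//B3LYP-D3(BJ)/def2-SVP in the gas phase was 26.5 kcal/mol too high.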